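`C=C[CH:9]=[C:2]=O.C1CO[CH:4]=[CH:3]C1`

The bonds to be made and changed among the labelled atoms C2, C3, C4 and C9 are read from the reaction `C=C[CH:9]=[C:2]=O.C1CO[CH:4]=[CH:3]C1>>C=C[C@@H:9]1[C:2](=O)[C@H:3]2CCCO[C@@H:4]12`. As drawn, from left to right, this step is a [2+2] cycloaddition of a ketene with an alkene to a cyclobutanone. In the ketene `C=C[CH:9]=[C:2]=O`, C9 carries one hydrogen and a vinyl group and is doubly bonded to C2, and C2 bears a doubly bonded oxygen as its other partner. The alkene `[CH:3]1=[CH:4]OCCC1` is a six-membered ring of five carbons and one oxygen, with three methylene groups in a row and one carbon-carbon double bond, C3-C4. C4 carries one hydrogen and the ring oxygen; C3 carries one hydrogen and a ring methylene group. All four labelled atoms are carbons, and two new carbon-carbon bonds are needed between them. C9-C4 forms between the vinyl-bearing end of the ketene and the alkene carbon that bears oxygen. C2-C3 forms between the central ketene carbon and the other alkene carbon. C9-C2 drops to a single bond, and C3-C4 drops to a single bond. The carbon-oxygen double bond at C2 stays as drawn, and the double bond of the vinyl group also stays as drawn. The product `C=C[C@@H:9]1[C:2](=O)[C@H:3]2CCCO[C@@H:4]12` holds a new four-membered ring of C9, C2, C3 and C4, a cyclobutanone with its carbonyl group at C2, fused to the six-membered ring along C3-C4. C9, C3 and C4 are now stereocentres, each with its configuration as drawn. Counted from the separated molecules: electronic energies, gas phase, geometries from B3LYP-D3(BJ)/def2-SVP throughout. 18.5 kcal/mol at M06-2X/def2-TZVP, 18.3 kcal/mol at ωB97M-V/def2-TZVP: this step's barrier moves by -0.2 kcal/mol between the two. Eight of ten of the 86 steps of its class computed alike show a move between -0.5 kcal/mol and +0.5 kcal/mol, with a median of +0.1 kcal/mol: this step lies inside that span. Between M06-2X/def2-TZVP and ωB97M-V/def2-TZVP the class's median move is small, +0.1 kcal/mol: on a next step of this class computed alike it is the allowance that counts: 0.6 kcal/mol around the barrier at M06-2X/def2-TZVP with the median added, as in eight of ten or more of these steps. On this step itself 18.5 kcal/mol with the median added gives 18.6 kcal/mol, 0.3 kcal/mol from the 18.3 kcal/mol at ωB97M-V/def2-TZVP: within that allowance.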